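The bonds to be made and broken, named by their atom labels, are read from this reaction: `C[CH2:4]C.N[CH:9]=[N+:7]=[CH-:2]>>C[CH:4](C)/[CH:2]=[N:7]\[CH2:9]N`. What changes in this step is this: a carbon-carbon bond forms, a carbon-hydrogen bond forms, a carbon-hydrogen bond breaks and a carbon-nitrogen double bond becomes a single bond; the class of this step holds steps that start from two molecules, taken from a public data set and computed anew, that share one pattern of such changes with it. The sorting looks at the changing bonds and at which of them share an atom, at nothing beyond in the molecules; the members hold up to 10 non-hydrogen atoms.

By label, C4-C2 forms, C9-H4 forms and C4-H4 breaks, and C9-N7 drops to a single bond. The molecule on the left is propane, with C4 as its central carbon: C4 carries two methyl groups, the hydrogen H4 and one further hydrogen. Its partner is a chain of C2, N7 and C9 joined by two double bonds, one on each side of N7. C2 is the end of the chain and bears one hydrogen and the formal negative charge. N7 bears the formal positive charge and has no hydrogen. C9 carries one hydrogen and an amino group. The two carbons that become joined are C4 and C2, one from each molecule, and H4 starts on C4 and ends on C9. New in the product are C4-C2 and C9-H4. C4 now bears C2 where it bore H4, and the two methyl groups on C4 make an isopropyl group on C2. C9 now bears two hydrogens, the amino group and a single bond to N7. The formal charges are gone, and as drawn C4 and C9 stand cis across the double bond between C2 and N7.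

Both barriers count from the separated molecules, at B3LYP-D3(BJ)/def2-SVP, with geometries and harmonic frequencies of that level, as ideal gases at 298.15 K and 1 atm each; in this class two molecules meet at the saddle point. To reach a free energy of activation the electronic barrier is corrected for zero-point energy, for thermal enthalpy and, through minus the temperature times its change, for entropy. This step has an electronic barrier of 39.1 kcal/mol; in free energy it stands at 49.0 kcal/mol: a correction of +9.9 kcal/mol. Two molecules become one unit at the saddle point, so free motion turns into vibration: the entropy term alone comes to +11.6 kcal/mol. Over 64 counted steps of the class: a median correction of +9.7 kcal/mol, +8.0 kcal/mol to +11.4 kcal/mol for four in five; this step's correction lies inside that range. The rule to carry over: electronic barrier plus 9.7 kcal/mol gives the barrier in free energy, within 1.7 kcal/mol for at least four in five counted steps. 39.1 kcal/mol plus 9.7 kcal/mol makes 48.8 kcal/mol; computed: 49.0 kcal/mol; the gap, 0.2 kcal/mol, lies inside the margin.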